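At the reactant end of the path, every bond still stands as drawn on the left of `N#Cc1ccc([N:7]=[N+:6]=[N-:3])cc1.c1csc([C:2]#[CH:1])c1>>N#Cc1ccc(-[n:7]2[n:6][n:3][c:2](-c3cccs3)[cH:1]2)cc1`. Two molecules are there. One has a benzene ring that carries a cyano group and, opposite it, a chain of three nitrogen atoms, N7, N6 and N3, with N7 bonded to the ring and N3 at the free end of the chain. N6 in the middle bears a formal positive charge and N3 a formal negative charge. The other molecule has a thiophene ring that carries C2 at the carbon next to sulfur, and C2 is joined by a triple bond to C1, the terminal carbon with its hydrogen.

The step drawn here, read from left to right, is a 1,3-dipolar cycloaddition of an azide to an alkyne.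

Two bonds form, N7-C1 and N3-C2. Each joins an end of the nitrogen chain to an end of the carbon-carbon triple bond. N6 forms no new bond and stands between N7 and N3 in the new ring. The product as drawn has a five-membered ring of three nitrogens and two carbons. On the right, N7 carries the benzene ring, C2 carries the thiophene ring, and C1 keeps its hydrogen. C1-C2 is a triple bond on the left and a ring bond on the right, and N6-N3 is a bond of the chain on the left and a ring bond on the right.

Now the path itself, for which the level is B3LYP-D3(BJ)/def2-SVP in the gas phase, the energies are given in electronic energy and a barrier is counted from the complex of the two partners, unless something else is named. For the changing bonds, bond orders are Wiberg bond orders in the IAO basis and charges are IAO charges. Along the path the bonds change in one stage.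

Where does the transition state lie? The transition state is reached at 32% of the stretch of the path in which the bonds change. There, the atoms to look at are N7 with C1 and N3 with C2: once 32% of the stretch of the path in which the bonds change lies behind, the electronic energy at B3LYP-D3(BJ)/def2-SVP in the gas phase has come to 23.1 kcal/mol above the complex of the two partners; N7-C1 measures 2.19 Å (bond order 0.27), N3-C2 measures 2.21 Å (0.28).

How high is the barrier? The calculation gives a barrier of 23.1 kcal/mol above the complex of the two partners, in electronic energy at B3LYP-D3(BJ)/def2-SVP in the gas phase. Beside it stands a barrier of 26.9 kcal/mol above the complex of the two partners, in electronic energy at ωB97M-V/def2-TZVP//B3LYP-D3(BJ)/def2-SVP in the gas phase.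

Is this transition state early or late? Early or late is judged here by the bond orders: on average the two forming bonds have come 22% of their way at the transition state (early under 40%, late over 60%), which makes it early; the place on the way, in per cent of the stretch, is a second measure.

What do N7-C1 and N3-C2 look like towards the close of the stretch? Once 98% of the stretch of the path in which the bonds change lies behind, the electronic energy at B3LYP-D3(BJ)/def2-SVP in the gas phase has come to 38.2 kcal/mol below the complex of the two partners; N7-C1 measures 1.47 Å (bond order 1.14), N3-C2 measures 1.43 Å (1.20).

The point at 98% of that stretch is not the path's end: its energy stands 22.7 kcal/mol above the minimum at the product end of the path. The calculation finds a -60.9 kcal/mol reaction energy between the minima at the two ends of the path, in electronic energy at B3LYP-D3(BJ)/def2-SVP in the gas phase.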